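`c1ccc([N+:7](=[CH2:5])[O-:2])cc1.C[CH:1]=[CH2:3]`

This case is best read from the ring of five atoms in which the bonds change: C5, N7 and O2 come from one partner, C1 and C3 from the other. The reaction as drawn is `c1ccc([N+:7](=[CH2:5])[O-:2])cc1.C[CH:1]=[CH2:3]>>C[C@H:1]1[O:2][N:7](c2ccccc2)[CH2:5][CH2:3]1`. The step drawn here, read from left to right, is a 1,3-dipolar cycloaddition of a nitrone to an alkene.

Take the nitrone `[CH2:5]=[N+:7]([O-:2])c1ccccc1`. N7 bears the phenyl ring and a formal positive charge; it is double-bonded to the methylene carbon C5 and single-bonded to O2, which bears a formal negative charge. The alkene `[CH2:3]=[CH:1]C` has a methyl group on C1, and C1 is double-bonded to the terminal methylene carbon C3. The drawing pairs the ends of these two units in one definite way: C5 joins C3, and O2 joins C1, the carbon with the methyl group. Two bonds form, C5-C3 and O2-C1, and the new ring runs O2, N7, C5, C3, C1 and back to O2. C5-N7 drops to a single bond; C3-C1 drops to a single bond. N7 forms no new bond in the drawing; it stays joined to C5, O2 and the phenyl ring. The phenyl ring and the methyl group stand outside the ring of five. The product `C[C@@H:1]1[CH2:3][CH2:5][N:7](c2ccccc2)[O:2]1` has C1 as a stereocentre as drawn. The path discussed here runs through the exo transition state, and the drawing alone leaves its energies and distances open.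

Two conventions hold from here on: unless the sentence names something else, read every energy as electronic energy at B3LYP-D3(BJ)/def2-SVP in the gas phase and every barrier as measured from the complex of the two partners; the bond orders are of Wiberg's kind, in the IAO basis.

The distances to watch are those between C5 and C3 and between O2 and C1: at 25% of the stretch of the path in which the bonds change, the electronic energy at B3LYP-D3(BJ)/def2-SVP in the gas phase is 5.9 kcal/mol above the complex of the two partners, with C5-C3 at 2.50 Å (bond order 0.14), O2-C1 at 2.44 Å (0.11).

The saddle point of the path comes next. Where does the transition state lie? The transition state lies at 45% of the stretch of the path in which the bonds change. How high does it stand? The calculation finds a barrier that comes to 8.8 kcal/mol in electronic energy above the complex of the two partners at B3LYP-D3(BJ)/def2-SVP in the gas phase. Beside it stands a barrier that comes to 12.6 kcal/mol in electronic energy above the complex of the two partners at ωB97M-V/def2-TZVP//B3LYP-D3(BJ)/def2-SVP in the gas phase. What share of their change in bond order have the forming bonds reached at the transition state? At the transition state the two forming bonds stand, on average, at 33% of their change in bond order; under 40% counts as early and over 60% as late, so it is early; the per cent of the stretch measures something else, the place on the way. Along the path the bonds change in one stage.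

The same pairs of atoms, C5 with C3 and O2 with C1, are the ones to read at the next point on the path: at 51% of the stretch of the path in which the bonds change, the electronic energy at B3LYP-D3(BJ)/def2-SVP in the gas phase is 8.4 kcal/mol above the complex of the two partners, with C5-C3 at 2.11 Å (bond order 0.47), O2-C1 at 2.18 Å (0.33). The point at 51% of that stretch is not the path's end: its energy stands 40.7 kcal/mol above the minimum at the product end of the path. For the step as a whole, the calculation gives a reaction energy that comes to -32.3 kcal/mol in electronic energy between the minima at the two ends of the path at B3LYP-D3(BJ)/def2-SVP in the gas phase.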